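I start with the ring of reacting atoms at the saddle point. It has six atoms, and the drawn reaction tells me which: `CC/[CH:3]=[CH:2]\[CH:6]=[CH2:7].CC(=O)[C:4]#[CH:8]>>CC[C@H:3]1[CH:2]=[CH:6][CH2:7][C:4](C(C)=O)=[CH:8]1`. I walk round it: C7, C6, C2, C3, C8, C4. Now the left side. The open chain carries two double bonds, C3 to C2 and C6 to C7, with an ethyl group on C3. Its partner has a triple bond between C4 and C8, with an acetyl group on C4. Now the right side. C7-C4 forms. C3-C8 forms. That closes a ring of six carbons in the product. C7-C6 drops to a single bond. C2-C3 drops to a single bond. C6-C2 rises to a double bond. C4-C8 stands as a triple bond on the left and a double bond on the right. The ethyl group stays on C3, and the acetyl group stays on C4.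

As drawn, from left to right, this step is a Diels-Alder reaction with an alkyne as the dienophile. Turning an acyl group about its bond to the alkyne carbon can give more than one saddle point, and only one of them is given here, so its barrier is not shown to be the lowest; in a check of twelve reactions of ester and ketone alkynes (b3lyp-d3bj with def2-svp, three starts each, one group turned) two or three were found, the next about as high as the lowest on ten.

I write down what is open. How high is the saddle point? How much energy separates the two sides? How far does each number differ from one level to the next?

The saddle point and the minima on both sides were optimised at B3LYP-D3(BJ)/def2-SVP. I take that level as my base. Here the level is B3LYP-D3(BJ)/def2-SVP in the gas phase, energies are told in electronic energy and a barrier is measured from the separated molecules, save where something else is named. The calculation gives a barrier of 15.8 kcal/mol at B3LYP-D3(BJ)/def2-SVP in the gas phase, in electronic energy, above the separated molecules. Across the whole step I get a -71.2 kcal/mol reaction energy at B3LYP-D3(BJ)/def2-SVP in the gas phase, in electronic energy, between the separate, relaxed molecules of the two sides.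

Next comes a single point on those same structures. What does it give? I find a barrier of 19.4 kcal/mol at M06-2X/6-31G(d)//B3LYP-D3(BJ)/def2-SVP in the gas phase, in electronic energy, above the separated molecules. For the two sides I have a -73.9 kcal/mol reaction energy at M06-2X/6-31G(d)//B3LYP-D3(BJ)/def2-SVP in the gas phase, in electronic energy, between the separate, relaxed molecules of the two sides. Set against B3LYP-D3(BJ)/def2-SVP, M06-2X/6-31G(d)//B3LYP-D3(BJ)/def2-SVP raises the barrier, counted from the separated molecules, by 3.6 kcal/mol; both barriers are in electronic energy in the gas phase.

I turn to a further single point on those structures. The calculation now shows a barrier of 20.4 kcal/mol at ωB97X-D/def2-SVP//B3LYP-D3(BJ)/def2-SVP in the gas phase, in electronic energy, above the separated molecules. Between the two sides stands a -77.3 kcal/mol reaction energy at ωB97X-D/def2-SVP//B3LYP-D3(BJ)/def2-SVP in the gas phase, in electronic energy, between the separate, relaxed molecules of the two sides. Set against B3LYP-D3(BJ)/def2-SVP, ωB97X-D/def2-SVP//B3LYP-D3(BJ)/def2-SVP raises the barrier, counted from the separated molecules, by 4.6 kcal/mol; both barriers are in electronic energy in the gas phase. Outside that comparison, ωB97M-V/def2-TZVP, which benchmarks usually find more accurate, gives this step a barrier of 22.6 kcal/mol and a reaction energy of -69.1 kcal/mol on the same geometries.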